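I write both drawings down before anything else. `C[C@H]1C[N:2]([CH3:11])[C:3]1=[O:7]>>C[C@H]1C[N:2]=[C:3]1[O:7][CH3:11]` is the first reaction. `[H]/N=c1\occ[n:9][cH:5]1>>[NH-]C1=[C+:5][NH:9]C=CO1` is the second reaction. Each left side holds a ring, and each right side holds a ring. I read the atoms before I read anything else.

Now the first reaction. What goes in is a lactam, a four-membered ring that holds N2, C3 and two further carbons. I walk round that ring. N2 bears the methyl group C11. C3 bears the oxygen O7 through a double bond. Next to C3 sits a ring carbon with a hydrogen and another methyl group, and that carbon is a stereocentre. Then comes a ring methylene, and the methylene is bonded to N2. That is the left side, and I commit to it.

Now the right side. C11 stands on O7. N2 carries nothing outside the ring. I read off the changes bond by bond. C11-O7 forms. N2-C11 breaks. N2-C3 rises to a double bond. C3-O7 drops to a single bond. That makes one bond formed, one broken and two that change order. The methyl group ends on oxygen, and it has passed from N2 to O7 across C3. At the transition state the reacting atoms N2, C3, O7 and C11 form a ring of four atoms.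

What is there at the end that was absent at the start? A methoxy group on C3 and a double bond inside the ring. The lactam has become a lactim ether. The stereocentre is drawn alike on both sides, and the ring stays closed. The hydrogens sit on C11, on the ring methyl group, on the stereocentre and on the ring methylene. They all stay where they are. The level is ωB97M-V/def2-TZVP on geometries from B3LYP-D3(BJ)/def2-SVP in the gas phase throughout; each barrier is counted from the minimum at the reactant end of the path. Zero-point and thermal terms come from a frequency calculation at B3LYP-D3(BJ)/def2-SVP, at 298.15 K. The barrier of the first reaction, kind by kind, in kcal/mol: 85.8 (electronic energy), 83.1 (with zero-point energy), 83.2 (enthalpy), 82.8 (free energy, harmonic, 1 atm), 83.1 (free energy, low modes after Grimme, 1 M).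

Now the second reaction. What goes in is a six-membered ring with an oxygen and N9 at opposite positions. I walk round it, starting at the oxygen. Two adjacent carbons come next, each with a hydrogen. Then comes N9, bare of any hydrogen. Then comes C5, which carries H5. Then comes a ring carbon with an imino group outside the ring, and that carbon is bonded to the oxygen. The imino nitrogen carries a hydrogen of its own.

On the right side the former H5 stands on N9. N9-H5 forms. C5-H5 breaks. Those are the two bonds I mark. C5 and N9 are direct neighbours in the ring, so H5 passes from one ring atom to the next. C5 ends bare of hydrogen and is drawn with a formal plus charge. The nitrogen outside the ring is drawn with a formal minus charge. The other hydrogens stay on their atoms. The ring stays closed and stays six-membered. What is new at the end is a hydrogen on the ring nitrogen and a pair of formal charges. From electronic energy to free energy, the second reaction's barrier in kcal/mol reads 86.8 (electronic energy), 82.5 (zero-point energy added), 82.7 (enthalpy), 82.0 (free energy, harmonic, 1 atm), 82.3 (free energy, low modes after Grimme, 1 M). A move of the standard state from 1 atm to 1 M changes neither free-energy barrier: one species goes in and one saddle point comes out in each reaction. The low modes' treatment after Grimme moves the first reaction's barrier by about +0.3 and the second's by about +0.2 kcal/mol in the last step, apart from the standard state.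

Back to the two drawings. Both rings stay closed from left to right. Both left sides are neutral. The right side of the first reaction is neutral too, while the right side of the second reaction carries its two formal charges. In the first reaction a methyl group moves, from nitrogen to oxygen, with a carbon between them. In the second reaction a hydrogen moves, from carbon to nitrogen, between neighbours. The rings are of different sizes, four atoms and six. Laying the two drawings side by side, I note that one or more of the bonds that form or break in the second reaction end at a hydrogen atom, in the first reaction none does; both start from one molecule and end as one; the two are paired because their electronic barriers lie within 5.0 kcal/mol, their heavy atoms within three, they share no molecule and are not of one class. In electronic energy and in free energy (low modes after Grimme, 1 M) alike the two barriers lie within 1.0 kcal/mol of each other. Zero-point energy gives +1.6, the step to enthalpy -0.1, the step to free energy +0.3 and the last step 0.0 kcal/mol to the first reaction's barrier less the second's: in sum +1.8 kcal/mol, from -1.0 kcal/mol in electronic energy to +0.8 kcal/mol in free energy (low modes after Grimme, 1 M); a plus raises the first reaction's barrier against the second's. The largest of the four parts is that of zero-point energy; among pairs of this kind (a hydrogen at the changing bonds in one reaction alone; both from one molecule to one) chosen as this one is, computed alike, in which one step leads at all, it is that step in 74 of every 100. Zero-point energy shifts the second reaction's barrier by -4.3 and the first reaction's by -2.7 kcal/mol; the lower of the two steps is the second reaction's. In the second reaction C5-H5 sits on the ring carbon between N9 and the carbon that carries the imino group. The drawings show nine bonds to hydrogen at the start of the first reaction and four at the start of the second. The first reaction has nine modes above 2,500 cm-1 in the reactant and nine at the saddle point; the second has four and three; in both the first count equals the number of bonds to hydrogen atoms; the second reaction has one such mode fewer at its saddle point and one bond to hydrogen that breaks, C5-H5; the first reaction has none fewer and none that breaks. The modes above 2,500 cm-1 move the first reaction's barrier by +0.9 and the second's by -4.5 kcal/mol: the second reaction's part is the lower; all other modes together move the first's by -3.6 and the second's by +0.2 kcal/mol. In this pair, as in 79 of 100 of its kind, the lower zero-point step is that of the reaction with a hydrogen among the atoms whose bonds form or break; here every pair of the kind is counted, whichever step leads, and only the two zero-point steps are compared. Stretches of bonds to hydrogen make up the modes above 2,500 cm-1; the second reaction's saddle point has one such stretch fewer than the reactant, that of the bond to hydrogen that breaks, and that stretch's zero-point energy comes off the barrier; all other modes together close again 3.8 kcal/mol of the gap of 5.4 kcal/mol that the modes above 2,500 cm-1 put between the two zero-point steps.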